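Made and broken in `CC(C)C[C@@H:4]([CH:3]=[CH2:1])[N+:5](C)(C)[O-:2]>>CC(C)C/[CH:4]=[CH:3]\[CH2:1][O:2][N:5](C)C`: C1-O2 forms, C4-N5 breaks.

As drawn, from left to right, this step is a [2,3]-Meisenheimer rearrangement of an allylic amine oxide.

Start with the reactant `[CH2:1]=[CH:3][C@H:4](CC(C)C)[N+:5](C)(C)[O-:2]` and go through what each atom carries. N5 has four neighbours: two methyl groups, O2 and C4. It carries the formal plus charge. O2 is bonded to N5 alone and carries the formal minus charge, and the molecule is neutral overall. C4 is a stereocentre with four different substituents: N5, the vinyl carbon C3, one hydrogen, and an isobutyl chain attached through its methylene. The far end of that chain is a methine with two methyl groups, and the whole chain is the same on both sides of the arrow. C3 bears one hydrogen and is double-bonded to C1, a terminal methylene with two hydrogens.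

Read the reacting atoms as one chain: O2, N5, C4, C3, C1. The two ends, O2 and C1, are four bonds apart in the reactant, and they are the pair that gets joined. Two bonds change order as well: C3-C4 rises to a double bond, and C1-C3 drops to a single bond. The nitrogen-oxygen bond is present on both sides, and both methyl groups stay on N5.

The product `CC(C)C/[CH:4]=[CH:3]\[CH2:1][O:2][N:5](C)C` is a neutral hydroxylamine ether. O2 now bears C1 and N5, and N5 bears O2 and its two methyl groups with no formal charge. C4 is now an alkene carbon, double-bonded to C3, and as drawn the alkene is cis, with C1 and the methylene of the chain on the same side.

Counted from the reactant at its lowest located minimum; in this class one molecule passes through the saddle point; all at B3LYP-D3(BJ)/def2-SVP, geometries and harmonic frequencies too, as an ideal gas at 298.15 K and 1 atm.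

Added here are the changes in zero-point energy and thermal enthalpy and the entropy term, which is minus the temperature times the change in entropy.

13.2 kcal/mol in electronic energy, 12.7 kcal/mol in free energy: a correction of -0.5 kcal/mol.

33 reactions counted for the class: a median correction of -0.9 kcal/mol, four in five between -1.8 kcal/mol and -0.3 kcal/mol; here it lies inside that range.

Among these reactions a correction of -0.9 kcal/mol brought the electronic barrier to the one in free energy, within a margin of 0.9 kcal/mol, in at least four cases in five.

What the median correction gives here, 12.3 kcal/mol, misses the computed 12.7 kcal/mol by 0.4 kcal/mol: inside the margin. With the geometries unchanged, a better level, ωB97M-V/def2-TZVP, gives this step an electronic barrier of 24.5 kcal/mol.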